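In `N#Cc1cccc([C:8]#[N+:4][O-:9])c1` the carbon C8 carries the aryl ring, which bears a cyano group at the meta position, and C8 is tied through N4 to the terminal oxygen O9. In `C[C:3](F)=[CH2:2]` the carbon C3 holds a methyl group and a fluorine, while C2 is an unsubstituted methylene end. In the product `C[C@:3]1(F)[O:9][N:4]=[C:8](c2cccc(C#N)c2)[CH2:2]1` two bonds are new: C8-C2 forms and O9-C3 forms. The triple bond C8-N4 drops to a double bond, and C2-C3 drops to a single bond. At the transition state the reacting atoms form a ring of five atoms. How high is this saddle point, and against what is its height counted? Does the answer depend on the kind of energy that is quoted? A convention comes before any value: barriers are counted from the separated molecules; unless something else is named they are given in electronic energy, in the gas phase, at ωB97M-V/def2-TZVP//B3LYP-D3(BJ)/def2-SVP. Under that convention the computed result is a 14.0 kcal/mol barrier in electronic energy above the separated molecules at ωB97M-V/def2-TZVP//B3LYP-D3(BJ)/def2-SVP in the gas phase. Zero-point energy is the vibrational energy that a molecule keeps even in its lowest vibrational state. With this term included, the calculation finds a 14.6 kcal/mol barrier in electronic energy with zero-point energy above the separated molecules at ωB97M-V/def2-TZVP//B3LYP-D3(BJ)/def2-SVP in the gas phase. For the shift itself, going from electronic energy to electronic energy with zero-point energy at B3LYP-D3(BJ)/def2-SVP in the gas phase moves the barrier, counted from the separated molecules, by 0.6 kcal/mol, which counts as about the same. The next kind of energy yields a 14.3 kcal/mol barrier in enthalpy above the separated molecules at ωB97M-V/def2-TZVP//B3LYP-D3(BJ)/def2-SVP in the gas phase. What does the step to free energy do? The same saddle point then stands as a 26.9 kcal/mol barrier in free energy (harmonic, 1 atm) above the separated molecules at ωB97M-V/def2-TZVP//B3LYP-D3(BJ)/def2-SVP in the gas phase, and going from electronic energy to free energy (harmonic, 1 atm) at B3LYP-D3(BJ)/def2-SVP in the gas phase raises the barrier, counted from the separated molecules, by 12.9 kcal/mol. Treating the low modes in another way leads to a 27.7 kcal/mol barrier in free energy (low modes after Grimme, 1 atm) above the separated molecules at ωB97M-V/def2-TZVP//B3LYP-D3(BJ)/def2-SVP in the gas phase. Changing the standard state of the harmonic value gives a 25.0 kcal/mol barrier in free energy (harmonic, 1 M) above the separated molecules at ωB97M-V/def2-TZVP//B3LYP-D3(BJ)/def2-SVP in the gas phase, and with both changes applied the result is a 25.8 kcal/mol barrier in free energy (low modes after Grimme, 1 M) above the separated molecules at ωB97M-V/def2-TZVP//B3LYP-D3(BJ)/def2-SVP in the gas phase. The remaining question is the starting point of the count. The two partners can form a complex on the way to the saddle point, and that complex is a zero of its own. From there the optimised structures yield a 19.1 kcal/mol barrier in electronic energy above the complex of the two partners at ωB97M-V/def2-TZVP//B3LYP-D3(BJ)/def2-SVP in the gas phase. The free energy counted in this way comes out as a 21.8 kcal/mol barrier in free energy (harmonic, 1 atm) above the complex of the two partners at ωB97M-V/def2-TZVP//B3LYP-D3(BJ)/def2-SVP in the gas phase. How far apart do the two zeros lie? At the level of the geometries, counted from the complex of the two partners the barrier in electronic energy at B3LYP-D3(BJ)/def2-SVP in the gas phase is 7.9 kcal/mol higher than counted from the separated molecules. One caution: in a basis of this size each partner borrows the other's basis functions once the two are close, which lowers the complex and the transition state by a few kcal/mol against the separated molecules (basis-set superposition).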